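`[H]/N=[C:7](\C)[N:3](O)[C:6](C)=[O:2]`

Two bonds to watch, C7-O2 and C7-N3: which one has to be made, and which one broken? Read the reaction as drawn: `[H]/N=[C:7](\C)[N:3](O)[C:6](C)=[O:2]>>[H]/N=[C:7](\C)[O:2]/[C:6](C)=[N:3]/O`. The bonds that change in this step: a carbon-oxygen bond forms, a carbon-nitrogen bond breaks, a carbon-nitrogen single bond becomes a double bond and a carbon-oxygen double bond becomes a single bond; the members of its class, steps that start from one molecule, drawn from two public data sets and recomputed here, share this pattern. The class takes in which changing bonds share an atom and leaves out all else in a structure; in size the members go up to 10 non-hydrogen atoms.

Let me take you through the reactant, one open-chain molecule. Start at N3: it bears a hydroxyl group and two carbons, C7 and C6. What does C7 carry? A methyl group and a double bond to a nitrogen that has one hydrogen on it. And C6? A methyl group and a double bond to O2, the carbonyl oxygen. Now look at the chain O2, C6, N3, C7: its two ends, O2 and C7, have no bond between them in the reactant. Which bonds change, then? C7-O2 forms, and C7-N3 breaks. In the same step C6-N3 rises to a double bond and C6-O2 drops to a single bond. At the saddle point the reacting atoms C7, O2, C6 and N3 form a ring of four atoms. What is new in the product, again an open-chain molecule? O2 now links C7 and C6 through two single bonds, C7 bears O2 where it bore N3, and N3 has C6 as its one carbon, with the hydroxyl group on the nitrogen end of that double bond.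

In this class one molecule passes through the saddle point; level, geometries and harmonic frequencies: B3LYP-D3(BJ)/def2-SVP; an ideal gas, 298.15 K, 1 atm; barriers count from the minimum at the reactant end of the path. Zero-point energy, thermal enthalpy and entropy all change on the way up; the first two changes, and minus the temperature times the third, make the electronic barrier a free energy of activation. For this step the calculation gives 59.5 kcal/mol in electronic energy and 56.7 kcal/mol in free energy: its correction is -2.8 kcal/mol. By itself the entropy term is -0.7 kcal/mol: on one molecule's way to the saddle point, translation and nearly all rotation stay as they were. 111 steps of the class are counted: their median correction is -2.3 kcal/mol, and four of five run from -3.1 kcal/mol to -1.1 kcal/mol; this step's correction lies inside that range. For a further step of the class: its electronic barrier less 2.3 kcal/mol, margin 1.2 kcal/mol: enough in at least four of five counted steps. Tried on this step: 59.5 kcal/mol with 2.3 kcal/mol taken off comes to 57.2 kcal/mol; the calculation gives 56.7 kcal/mol: 0.5 kcal/mol off, inside the margin.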